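`C=[C:11]1C(C)[CH:6]1[CH2:10][OH:2]>>C=[C:11](C(C)[CH:6]=[CH2:10])[OH:2]` is the first reaction, and `OCc1n[nH][cH:8][n:1]1>>OCc1n[nH][c-:8][nH+:1]1` is the second. Each drawing has one molecule on the left of its arrow and one on the right, and in each the two sides hold the same atoms, joined in a new way. The labels mark the atoms that take part; every atom without a label keeps its neighbours on both sides of the arrow.

The first reaction starts from a small carbon ring. Three carbons make up the ring of its reactant: C11, C6 and an unlabelled carbon that carries a methyl group. A methylene group hangs on C11 by a double bond outside the ring, and the molecule is a methylenecyclopropane. C6 bears the side chain: the methylene carbon C10 with the hydroxy oxygen O2 on it. Ten hydrogens stand on the molecule, each on its own bond: two on the outer methylene group, three on the methyl group, one on the unlabelled ring carbon, one on C6, two on C10 and one on O2.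

Four bonds change, all among the same four atoms. O2 leaves C10 and comes to rest on C11, a ring carbon that it does not touch on the left of the arrow. Read as bonds, C11-O2 forms and C10-O2 breaks. C11-C6 breaks as well, and the ring opens. C6-C10 rises to a double bond. One bond forms and two break, with one further bond changing its order in the same step. At the transition state the reacting atoms form a ring of four atoms, running C11, C6, C10, O2 and back to C11.

On the right of the arrow the small ring is gone. The product is an open chain, an enol: C11 holds the hydroxy group and keeps its methylene group, and C6 and C10 make a vinyl group on the methyl-bearing carbon. All ten hydrogens stay on the atoms that held them, the one on O2 included. The methyl-bearing carbon stands between the two double bonds of the product.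

The level is ωB97M-V/def2-TZVP on geometries from B3LYP-D3(BJ)/def2-SVP in the gas phase throughout; each barrier is counted from the minimum at the reactant end of the path. A frequency calculation at B3LYP-D3(BJ)/def2-SVP gives the zero-point and thermal terms; the temperature is 298.15 K.

The barrier of the first reaction, kind by kind, in kcal/mol: 74.6 (electronic energy), 71.8 (with zero-point energy), 71.7 (enthalpy), 72.3 (free energy, harmonic, 1 atm), 72.2 (free energy, low modes after Grimme, 1 M).

The second reaction starts from a triazole. Five atoms make up its ring: three nitrogens and two carbons. Going round from C8, the ring runs to N1, then to the carbon that carries the hydroxymethyl group, then to a nitrogen with no hydrogen, then to a nitrogen with one hydrogen, and back to C8. Five hydrogens stand on the molecule: two on the methylene carbon of the side group, one on its oxygen, one on the ring nitrogen and H8 on C8.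

One hydrogen moves. H8 leaves C8 and goes to N1, the ring atom next to it. C8-H8 breaks and N1-H8 forms: one bond of each kind, and the two share the hydrogen. The ring itself stays whole, with each of its five atoms beside the same two neighbours, and the hydroxymethyl group stays on its carbon.

What is new on the right of the arrow is a pair of formal charges. C8, bare of hydrogen, carries a minus sign and N1, with its new hydrogen, carries a plus sign. The two charged atoms are neighbours, and the molecule as a whole stays neutral. C8 now lies between two nitrogens that each bear a hydrogen.

From electronic energy to free energy, the second reaction's barrier in kcal/mol reads 73.6 (electronic energy), 69.7 (zero-point energy added), 69.7 (enthalpy), 69.7 (free energy, harmonic, 1 atm), 69.7 (free energy, low modes after Grimme, 1 M).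

Now the opened ring and the shifted hydrogen side by side: one or more of the bonds that form or break in the second reaction end at a hydrogen atom, in the first reaction none does; both start from one molecule and end as one; the two are paired because their electronic barriers lie within 5.0 kcal/mol, their heavy atoms within three, they share no molecule and are not of one class.

The rings part the two drawings plainly. The small ring of the first reaction is gone on the right of its arrow, and the triazole ring of the second is still there. The first reaction rewires its heavy atoms: its oxygen changes carbon and one ring bond is lost. In the second reaction every heavy atom keeps its neighbours, and the one traveller is a hydrogen. The elements differ too: one oxygen among six carbons in the first reactant, three nitrogens, three carbons and one oxygen in the second. Formal charges appear on the right of the second drawing alone. Both reactants are drawn neutral, and both products carry the same atoms as their reactants.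

From 1 atm to 1 M neither free-energy barrier moves: in each reaction one species becomes one saddle point. The low modes' treatment after Grimme moves the first reaction's barrier by -0.1 and the second's by 0.0 kcal/mol in the last step, apart from the standard state.

The two barriers, within 1.0 kcal/mol of each other in electronic energy, lie 2.5 kcal/mol apart in free energy (low modes after Grimme, 1 M), the first reaction's the higher.

Step by step, the first reaction's barrier less the second's changes by +1.1 with zero-point energy, by -0.1 on the way to enthalpy, by +0.6 on the way to free energy and by -0.1 kcal/mol in the last step: together +1.5 kcal/mol, from +1.0 kcal/mol in electronic energy to +2.5 kcal/mol in free energy (low modes after Grimme, 1 M); a plus raises the first reaction's barrier against the second's.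

No other step moves the gap as far as zero-point energy does; among pairs of this kind (a hydrogen at the changing bonds in one reaction alone; both from one molecule to one) drawn as this one is, computed alike, in which one step leads at all, it is that step in 74 of every 100.

With zero-point energy the second reaction's barrier changes by -3.9 and the first reaction's by -2.8 kcal/mol: the lower step, by 1.1 kcal/mol, is the second reaction's.

The bond C8-H8 sits on the triazole ring of the second reaction, at the ring carbon between N1 and the nitrogen that bears a hydrogen. Above 2,500 cm-1 the first reaction has ten modes in the reactant and ten at the saddle point, the second five and four; in both the first count equals the number of bonds to hydrogen atoms; in the second reaction one bond to hydrogen breaks, C8-H8, and one such mode is missing at the saddle point; in the first reaction none breaks and none is missing.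

Split between the stretches of bonds to hydrogen and everything else, the first reaction's zero-point step has +0.2 from the modes above 2,500 cm-1 and -3.0 kcal/mol from all other modes together, the second's -4.6 and +0.7 kcal/mol: the part of the modes above 2,500 cm-1 is the lower in the second reaction, by 4.8 kcal/mol.

For the ring-opening and the hydrogen shift drawn at the start, as in 79 of 100 pairs of this kind, the reaction with a hydrogen among the atoms whose bonds form or break has the lower zero-point step; this share is counted over all pairs of the kind, and asks only which zero-point step is the lower.

Stretches of bonds to hydrogen make up the modes above 2,500 cm-1; the second reaction's saddle point has one such stretch fewer than the reactant, that of the bond to hydrogen that breaks, and that stretch's zero-point energy comes off the barrier; all other modes together take back 3.7 kcal/mol of the 4.8 kcal/mol that the modes above 2,500 cm-1 put between the two zero-point steps.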